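`C[C@H:7]1[O:8][C:9](=O)[CH2:2][CH:5]=[C:1]1c1ccccc1F`

Two bonds have to break, C2-C9 and C7-O8, in `C[C@H:7]1[O:8][C:9](=O)[CH2:2][CH:5]=[C:1]1c1ccccc1F>>C/[CH:7]=[C:1](\c1ccccc1F)[CH:5]=[CH2:2].O=[C:9]=[O:8]`. As drawn, from left to right, this step is a retro-hetero-Diels-Alder loss of carbon dioxide from a 3,6-dihydro-2-pyranone to a diene.

The reactant `C[C@H:7]1[O:8][C:9](=O)[CH2:2][CH:5]=[C:1]1c1ccccc1F` holds a six-membered ring. Round that ring run O8, C9, C2, C5, C1 and C7. C9 carries the carbonyl oxygen, C7 carries a methyl group and a hydrogen, C1 carries the fluorophenyl group, and C5 and C1 share the ring's double bond. C2 is a methylene carbon between C9 and C5. As drawn, no bond joins atoms that were apart; what is made lies in bonds that stay. C2-C5 rises to a double bond, C1-C7 rises to a double bond, O8-C9 rises to a double bond, and C5-C1 drops to a single bond. O8, C9 and the carbonyl oxygen leave as `O=C=O`, and C7, C1, C5 and C2 end up in the chain of the diene `C=C/C(=C/C)c1ccccc1F`.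

The path runs in one stage. For all that comes next, energies are given in electronic energy at B3LYP-D3(BJ)/def2-SVP in the gas phase, unless something else is named, and a barrier is counted from the minimum at the reactant end of the path. Likewise, by bond order is meant the Wiberg bond order in the IAO basis. The two ring bonds to watch are C2-C9 and C7-O8: 3% into the stretch of the path in which the bonds change, the electronic energy at B3LYP-D3(BJ)/def2-SVP in the gas phase stands at 11.9 kcal/mol above the minimum at the reactant end of the path; C2-C9 is 1.53 Å long (bond order 0.94), C7-O8 is 1.61 Å long (0.82).

What is the height of the pass between the two ends of the path? The calculation gives a barrier of 35.5 kcal/mol in electronic energy above the minimum at the reactant end of the path at B3LYP-D3(BJ)/def2-SVP in the gas phase. Beside it stands a barrier of 41.2 kcal/mol in electronic energy above the minimum at the reactant end of the path at ωB97M-V/def2-TZVP//B3LYP-D3(BJ)/def2-SVP in the gas phase.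

Where along the stretch does the transition state lie? The transition state comes at 54% of the stretch of the path in which the bonds change. How far have the two breaking bonds got at this point, counted in bond order? The two breaking bonds have made 55% of their change in bond order at the transition state, on average: by that measure (under 40% early, over 60% late) it is central; where it lies on the way, in per cent of the stretch, is another measure. And what do C2-C9 and C7-O8 look like at that place? 54% into the stretch of the path in which the bonds change, the electronic energy at B3LYP-D3(BJ)/def2-SVP in the gas phase stands at 35.5 kcal/mol above the minimum at the reactant end of the path; C2-C9 is 1.77 Å long (bond order 0.61), C7-O8 is 2.22 Å long (0.25).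

Do C7-O8 and C2-C9 change together, or one after the other? Along the path C7-O8 changes before C2-C9. At which places along the stretch does each bond reach its midway mark? C7-O8 is half changed at 40% of the stretch of the path in which the bonds change, and C2-C9 is half changed at 62% of that stretch. Which of the two stands further on at the transition state? At the transition state, C7-O8 is further along than C2-C9.

Turn once more to O8 and C9, and to the bonds C2-C9 and C7-O8 that tie them to the carbon chain: 98% into the stretch of the path in which the bonds change, the electronic energy at B3LYP-D3(BJ)/def2-SVP in the gas phase stands at 18.1 kcal/mol above the minimum at the reactant end of the path; C2-C9 is 2.39 Å long (bond order 0.08), C7-O8 is 2.47 Å long (0.02). The point at 98% of that stretch is not the path's end: its energy stands 17.3 kcal/mol above the minimum at the product end of the path. The step has a reaction energy in electronic energy between the minima at the two ends of the path at B3LYP-D3(BJ)/def2-SVP in the gas phase that comes to 0.8 kcal/mol.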